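`CC(C)[N:8]=[N+:1]=[N-:3].FC(F)(F)OC[C:5]#[CH:7]>>CC(C)[n:8]1[n:1][n:3][c:5](COC(F)(F)F)[cH:7]1`

`CC(C)[N:8]=[N+:1]=[N-:3].FC(F)C[C:5]#[CH:7]>>CC(C)[n:8]1[n:1][n:3][c:5](CC(F)F)[cH:7]1`

Read from left to right, both reactions drawn here are of one class: each is a 1,3-dipolar cycloaddition of an azide to an alkyne.

Both the trifluoromethoxy member and the difluoromethyl member start from the same azide, isopropyl azide, a chain of three nitrogen atoms: N8 carries the isopropyl group and is joined to the central N1, which bears the formal positive charge, and N1 is joined to the terminal N3, which bears the formal negative charge. The partner in each member is a terminal alkyne with the triple bond C7-C5; C7 carries a hydrogen atom and C5 carries a methylene carbon. The reacting atoms are the same in both members. Two new bonds form, N8-C7 and N3-C5, and no bond breaks as drawn. N8-N1, N1-N3 and C7-C5 stay in place as bonds of the new ring. The one change lies on that methylene carbon. In the trifluoromethoxy member it carries the trifluoromethoxy group through oxygen; in the difluoromethyl member it carries the difluoromethyl group through carbon. The changed group stands on the methylene carbon next to the reacting atom C5, and on no reacting atom itself. Each product is a triazole, a five-membered ring running N8, N1, N3, C5, C7. The isopropyl group stays on N8, C7 keeps its hydrogen atom, and C5 holds the methylene carbon with the changed group.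

No lower barrier is named where the two lie within 1.0 kcal/mol; either member's barrier starts from the separated molecules; every barrier below is an electronic energy at B3LYP-D3(BJ)/def2-SVP; no structure is optimised anew in the solvent model: the geometries are the gas-phase ones. The trifluoromethoxy member's barrier stands at 11.0 kcal/mol and the difluoromethyl member's at 13.1 kcal/mol in the gas phase; the gap is 2.1 kcal/mol, and the lower barrier is the trifluoromethoxy member's. For the trifluoromethoxy member the barrier in a conductor-like polarizable continuum model of acetonitrile is 13.0 kcal/mol, for the difluoromethyl member it is 15.4 kcal/mol, a gap of 2.4 kcal/mol with the trifluoromethoxy member as the lower. Between the gas phase and the conductor-like model of acetonitrile the two barriers move by +2.0 kcal/mol (the trifluoromethoxy member) and +2.3 kcal/mol (the difluoromethyl member); taken as the difluoromethyl member's barrier less the trifluoromethoxy member's, the gap is +2.1 kcal/mol in the gas phase and +2.4 kcal/mol in the conductor-like model of acetonitrile, a move of 0.3 kcal/mol. Taking the counted pairs of the class together, 420 pairs of 327 reactions, the median size of a barrier's move is 2.0 kcal/mol, that of a gap's move 0.3 kcal/mol; 0.8 kcal/mol or less holds for eight of ten gaps; the order that is called in the gas phase, in 226 pairs, stands in the conductor-like model of acetonitrile in 185, is turned round in none and is too close to call in 41; this pair is one of those counted. Turning to a further pair of the class, carry the gap over from the gas phase to the conductor-like model of acetonitrile unchanged and allow 0.8 kcal/mol, which covers eight cases of ten; against a gap's 0.3 kcal/mol, a barrier's own median move is 2.0 kcal/mol: twice as much or more; how true the continuum model is lies outside these numbers. With 0.3 kcal/mol, the move of this pair's gap lies within the 0.8 kcal/mol that eight of ten keep; and the order stands: the lower barrier is the trifluoromethoxy member's in the gas phase and in the conductor-like model of acetonitrile.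

How often such an estimate holds was counted on some computed cases of the class; for further cases it may hold less often.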